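In the nitrile imine `CC1=C([N-][N+]#Cc2ccco2)CCC1`, labelled `c1coc([C:2]#[N+:8][N-:4][C:7]2=[C:1]([CH3:5])CCC2)c1`, a furan ring sits on the nitrile carbon C2, and the methyl carbon C5 sits on C1, a ring atom of a cyclopentene next to C7, the carbon that bears N4. The product is the azine `C=C1CCC/C1=N/N=C/c1ccco1`, labelled `c1coc(/[CH:2]=[N:8]/[N:4]=[C:7]2/CCC[C:1]2=[CH2:5])c1`, an isomer of the reactant.

As drawn, from left to right, this step is a [1,6] shift of hydrogen from a methyl group, cis to the dipole on the far carbon of the vinyl group, to the nitrile carbon of an N-vinyl nitrile imine, giving an azine. This shift is one of two rival steps of this nitrile imine, and this calculation does not show it to beat the other, ring closure to a 4H-pyrazole.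

The two ends of the shift are joined by a chain of six atoms in a row: C5, C1, C7, N4, N8 and C2. The reactant is drawn with a positive formal charge on N8 and a negative formal charge on N4, and the product is drawn with no formal charge. In the reactant, C2 bears no hydrogen, and neither does C1 or C7. The bond H5-C5 breaks and the new bond H5-C2 forms, leaving C5 as a methylene end with two hydrogens. C5-C1 rises to a double bond that lies outside the ring, and C1-C7, the ring double bond of the reactant, drops to a single bond. C7-N4 rises to a double bond. N8-C2 is drawn as a triple bond in the reactant and as a double bond in the product. The product's drawing specifies the configuration at both of its carbon-nitrogen double bonds.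

Everything here is at B3LYP-D3(BJ)/def2-SVP in the gas phase, the geometries and harmonic frequencies too; each reaction energy is the difference between the reactant and the product, each at its lowest located minimum: what the product side has, less what the reactant side has; the class is one in which one molecule becomes another. For this step the calculation gives a reaction energy of -19.9 kcal/mol in electronic energy and of -19.5 kcal/mol with zero-point energy: its correction is +0.4 kcal/mol. The correction is a change in zero-point energy, the energy that every vibration keeps even at absolute zero: as many molecules leave as entered, and what changes is how stiff the vibrations are. For the 17,607 computed steps of whatever class in which one molecule becomes another, the largest with 26 non-hydrogen atoms, the corrections centre on a median of 0.0 kcal/mol, with four in five between -0.9 kcal/mol and +1.9 kcal/mol; a step of an unknown class can go by the rule by the count of molecules: its electronic reaction energy alone, with a margin of 1.9 kcal/mol. Taken by itself, this class has 99 counted steps with a median correction of +0.7 kcal/mol, and +0.3 kcal/mol to +1.0 kcal/mol holds four in five; this step's own correction lies inside that range. Knowing the class sharpens the estimate: add 0.7 kcal/mol to the electronic reaction energy of a further step to reach the one with zero-point energy, margin 0.4 kcal/mol, that range's farthest reach from its median, which covers at least four in five of the counted steps; neither margin says how accurate a reaction energy is at this level: each measures the spread of the correction; 0.4 kcal/mol on a median correction of 0.7 kcal/mol: more than half: what the class adds for a further step is the direction of the correction more than a number. Here the rule by the count of molecules leaves -19.9 kcal/mol as it stands, and the calculation gives -19.5 kcal/mol: a gap of 0.4 kcal/mol, inside that rule's margin of 1.9 kcal/mol. By the class's median, -19.9 kcal/mol plus 0.7 kcal/mol, the estimate for this step is -19.2 kcal/mol: a gap of 0.3 kcal/mol to the computed -19.5 kcal/mol, inside the class's margin of 0.4 kcal/mol; of the two the class's rule lands nearer.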